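The two molecules are a furan that carries a cyano group on a ring carbon next to neither side of the ring oxygen, and an aldehyde whose carbonyl carbon is joined to a cyclopropyl ring; the product is an oxygen-bridged bicycle: `N#C[c:2]1[cH:3][cH:8]o[cH:4]1.C1CC1[CH:9]=[O:7]>>N#C[C:2]1=[CH:3][C@H:8]2O[C@@H:4]1[C@@H:9](C1CC1)[O:7]2`. Two bonds form, C4-C9 and C8-O7, and none breaks. The reacting atoms close a ring of six atoms at the endo transition state. In the calculation, at the reactant end of the path the two partners lie side by side in one complex.

The IAO charges on the labelled atoms, at B3LYP-D3(BJ)/def2-SVP, in e, each at the reactant end of the path, at the transition state and at the product end: C4 0.05, 0.04, 0.07; C2 -0.10, -0.05, -0.06; C3 -0.18, -0.15, -0.13; C8 0.04, 0.19, 0.26; C9 0.26, 0.14, 0.08; O7 -0.40, -0.46, -0.41.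

C9 is the carbonyl carbon of the aldehyde, with the cyclopropyl ring on one side and O7 on the other, and the largest shift toward negative charge among the labelled atoms on the way to the transition state is C9's: 0.12 e. C8 is the furan carbon next to the ring oxygen on the side remote from the cyano group; the largest shift toward positive charge among the labelled atoms on the way to the transition state is C8's: 0.15 e.

Again reactant end, transition state, product end of the path: the Wiberg orders (IAO basis, at B3LYP-D3(BJ)/def2-SVP) of the bonds that change: C4-C9 0.01, 0.58, 0.94; C8-O7 0.00, 0.39, 0.92; C2-C3 1.20, 1.52, 1.77; C4-C2 1.52, 1.15, 0.96; C3-C8 1.65, 1.24, 0.98; C9-O7 1.88, 1.33, 0.94.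

C4-C9 joins the carbonyl carbon to the furan carbon that lies between the ring oxygen and the cyano-bearing C2, whereas C8-O7 joins the carbonyl oxygen to the other carbon beside the ring oxygen. By the computed orders, of the bonds that form or break, C4-C9, which forms, has come furthest at the transition state, 62% of its change in bond order, and C8-O7, which forms, least, 42%. A synchronicity of 1 would mean that the bonds that form or break (C4-C9 and C8-O7) have all gone through the same share of their change in bond order at the transition state; it is 0.81, and the bonds that only change their order are not counted in it. Added up over the changing bonds that end at one atom, the Wiberg orders at the reactant end of the path, at the transition state and at the product end come to: C9 (C4-C9 and C9-O7): 1.89, 1.91, 1.88, the same within 0.10 at all three; C8 (C8-O7 and C3-C8): 1.65, 1.63, 1.90, at the transition state neither lowest nor highest by as much as 0.10. For the addition of the aldehyde group across the furan, the calculation finds a barrier in electronic energy above the separated molecules at ωB97M-V/def2-TZVP//B3LYP-D3(BJ)/def2-SVP in the gas phase that comes to 28.7 kcal/mol.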